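`C[Si:9](C)(C)[C@@H:5]1[CH:8]=[CH:6][CH:2]=[C:3]1OC(F)(F)F`

Start with what sits where on the drawing. The ring is five-membered. In the reactant the trimethylsilyl group, with its silicon Si9, hangs on the saturated ring carbon C5, which also carries one hydrogen. Right next to it, C3 carries the trifluoromethoxy group and is one end of a ring double bond. The reaction as drawn is `C[Si:9](C)(C)[C@@H:5]1[CH:8]=[CH:6][CH:2]=[C:3]1OC(F)(F)F>>C[Si:9](C)(C)[C@:3]1(OC(F)(F)F)[CH:5]=[CH:8][CH:6]=[CH:2]1`. Si9-C3 forms and Si9-C5 breaks. C3-C2 and C6-C8 each drop to a single bond, while C5-C8 and C2-C6 each rise to a double bond. In the product C3 holds both the silicon group and the trifluoromethoxy group, and C5 is a plain ring carbon with its hydrogen.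

The step drawn here, read from left to right, is a [1,5]-sigmatropic shift of a silyl group around a cyclopentadiene ring.

From these structures one would expect a single smooth stage through one saddle, with silicon bridging C5 and C3. The forecaster reasoned that the two silicon-carbon bonds should change together in that bridge. The forecaster argued that silicon on the fully substituted C3 should put the product above the reactant and that the transition state should shift toward the product side. It concluded that the transition state would be late. The forecaster reasoned that the trifluoromethoxy group on C3 should ease the barrier and that the fully substituted C3 should add to it.

Now for the path itself. Barriers are counted from the minimum at the reactant end of the path; unless something else is named they are given in electronic energy, in the gas phase, at B3LYP-D3(BJ)/def2-SVP. By bond order is meant the Wiberg bond order in the IAO basis.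

Watch Si9 with C3 and C5: 3% into the stretch of the path in which the bonds change, the electronic energy at B3LYP-D3(BJ)/def2-SVP in the gas phase stands at 8.4 kcal/mol above the minimum at the reactant end of the path; Si9-C3 is 2.63 Å long (bond order 0.06), Si9-C5 is 1.98 Å long (0.69).

Where does the transition state lie? The transition state lies at 54% of the stretch of the path in which the bonds change. The blind forecast that the transition state would be late does not hold: judged by how far the bond changes have come, the transition state is central.

The climb to that saddle comes out as a barrier of 19.4 kcal/mol in electronic energy above the minimum at the reactant end of the path at B3LYP-D3(BJ)/def2-SVP in the gas phase. Beside it stands a barrier of 17.9 kcal/mol in electronic energy above the minimum at the reactant end of the path at ωB97M-V/def2-TZVP//B3LYP-D3(BJ)/def2-SVP in the gas phase. On the height of the climb, the blind forecast of 15.0 kcal/mol for the barrier in electronic energy above the minimum at the reactant end of the path at B3LYP-D3(BJ)/def2-SVP in the gas phase lies 4.4 kcal/mol under the calculated value.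

Do Si9-C5 and Si9-C3 change together or one after the other? Si9-C5 reaches half of its change at 52% of the stretch of the path in which the bonds change, and Si9-C3 reaches half of its change at 55% of that stretch. The blind forecast that the two bonds would change together along the path holds: along the path Si9-C5 and Si9-C3 change together.

The shape of the path is next: the forecast that the path would run in one stage holds: along the path the bonds change in one stage.

Now return to Si9 and its two ring carbons: 75% into the stretch of the path in which the bonds change, the electronic energy at B3LYP-D3(BJ)/def2-SVP in the gas phase stands at 15.5 kcal/mol above the minimum at the reactant end of the path; Si9-C3 is 2.08 Å long (bond order 0.57), Si9-C5 is 2.44 Å long (0.15).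

The point at 75% of that stretch is not the path's end: its energy stands 8.9 kcal/mol above the minimum at the product end of the path.

The calculation closes with a reaction energy in electronic energy between the minima at the two ends of the path at B3LYP-D3(BJ)/def2-SVP in the gas phase that comes to 6.6 kcal/mol.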